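What actually happens, bond by bond, when this nitrile sulfide meets this bromine-bearing alkyne?

Let us take it slowly and begin at the reactant end of the path, where every bond is as drawn on the left of the reaction: `CCOc1cccc([C:5]#[N+:8][S-:6])c1.Br[C:1]#[CH:3]>>CCOc1cccc(-[c:5]2[n:8][s:6][cH:3][c:1]2Br)c1`.

Read the left side atom by atom. In the nitrile sulfide, C5 is joined to a benzene ring that carries an ethoxy group in the meta position. C5 is triply bonded to N8, and N8 is bonded to S6. N8 has a formal positive charge and S6 a formal negative charge. In the alkyne, C1 carries the bromine, C3 carries the one hydrogen, and the two are triply bonded.

Now read the right side. The product holds a five-membered ring. Going round it, we pass C5, N8, S6, C3 and C1 and come back to C5. The benzene ring stays on C5 and the bromine stays on C1. Two bonds form: C5-C1 joins the carbon with the benzene ring to the carbon with the bromine, and S6-C3 joins the sulfur to the carbon with the hydrogen. C5-N8 and C1-C3 are triple bonds on the left and ring bonds on the right.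

The step drawn here, read from left to right, is a 1,3-dipolar cycloaddition of a nitrile sulfide to an alkyne.

Two conventions will help us as we walk along the path. For all that comes, the level is B3LYP-D3(BJ)/def2-SVP in the gas phase and the energies are given in electronic energy, unless something else is named; a barrier is counted from the complex of the two partners. In the same way, by bond order is meant the Wiberg bond order in the IAO basis.

Take the atom pairs of the two new bonds, C5 with C1 and S6 with C3, and read their distances. In the calculation, 2% into the stretch of the path in which the bonds change, the electronic energy at B3LYP-D3(BJ)/def2-SVP in the gas phase stands at 11.0 kcal/mol above the complex of the two partners; C5-C1 is 2.72 Å long (bond order 0.05), S6-C3 is 2.83 Å long (0.09).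

Where along the path does the transition state lie? The transition state lies at 24% of the stretch of the path in which the bonds change. Judged by how far the bond changes have come, the transition state is early. The path runs in one stage.

How high does that transition state stand? The climb comes out as a 15.1 kcal/mol barrier in electronic energy above the complex of the two partners at B3LYP-D3(BJ)/def2-SVP in the gas phase. Beside it the calculation places a 17.5 kcal/mol barrier in electronic energy above the complex of the two partners at ωB97M-V/def2-TZVP//B3LYP-D3(BJ)/def2-SVP in the gas phase.

Now look again at the same atom pairs, C5 with C1 and S6 with C3. On the computed path, 76% into the stretch of the path in which the bonds change, the electronic energy at B3LYP-D3(BJ)/def2-SVP in the gas phase stands at 36.6 kcal/mol below the complex of the two partners; C5-C1 is 1.59 Å long (bond order 1.02), S6-C3 is 2.19 Å long (0.91). The point at 76% of that stretch is not the path's end: its energy stands 38.3 kcal/mol above the minimum at the product end of the path. The step has a -74.9 kcal/mol reaction energy in electronic energy between the minima at the two ends of the path at B3LYP-D3(BJ)/def2-SVP in the gas phase. B3LYP-D3(BJ)/def2-SVP puts this step's reaction energy too high: on the same geometries ωB97M-V/def2-TZVP gives -83.2 kcal/mol.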